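`Fc1c(F)c(F)c([C:7]2=[CH:1][CH:8]=[CH:6][CH2:9][S:2]2)c(F)c1F`

S2-C9 is the one bond that has to break, and no bond forms between atoms that were apart, as the drawn reaction has it: `Fc1c(F)c(F)c([C:7]2=[CH:1][CH:8]=[CH:6][CH2:9][S:2]2)c(F)c1F>>Fc1c(F)c(F)c([C:7](/[CH:1]=[CH:8]\[CH:6]=[CH2:9])=[S:2])c(F)c1F`.

The step drawn here, read from left to right, is a six-electron ring opening of a 2H-thiopyran, in which the bond from sulfur to the saturated ring carbon breaks, to an open-chain thiocarbonyl compound with a cis middle double bond.

The left-hand molecule is a ring of six atoms, one sulfur and five carbons. S2 is singly bonded to C7 and to C9. C7 carries a double bond to C1, C1 a single bond to C8, C8 a double bond to C6, and C6 a single bond to C9. C9 is a methylene carbon with two hydrogens, while C1, C8 and C6 carry one hydrogen each. C7 has no hydrogen: its third partner is a benzene ring with a fluorine atom on each of the five remaining ring positions.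

The right-hand molecule is a chain of five carbons, C7, C1, C8, C6 and C9, with S2 bonded to the C7 end. On this side the double bonds lie elsewhere. S2-C7 rises to a double bond, and this is the thiocarbonyl group. C1-C7 drops to a single bond. C8-C1 rises to a double bond. C6-C8 drops to a single bond. C9-C6 rises to a double bond. S2 now has C7 as its one partner. C9 is a methylene end with its two hydrogens, bonded to C6 alone. C7 bears the sulfur, the fluorinated benzene ring and the chain.

Each reaction energy is taken between the reactant and the product, each at its lowest located minimum; all energies are electronic energies in the gas phase; the geometries come from B3LYP-D3(BJ)/def2-SVP and stay the same at both levels. For this step the calculation gives a reaction energy of 15.8 kcal/mol at B3LYP-D3(BJ)/def2-SVP and of 21.3 kcal/mol at ωB97M-V/def2-TZVP, a shift of +5.5 kcal/mol. In this class, with 290 steps counted, the median shift is +5.6 kcal/mol and eight of ten fall between +3.8 kcal/mol and +7.0 kcal/mol; this step is among those counted and lies inside that span. On a further step of the class, the estimate of the reaction energy at ωB97M-V/def2-TZVP is the value at B3LYP-D3(BJ)/def2-SVP plus 5.6 kcal/mol; the margin is 1.8 kcal/mol, as far as that span reaches from the median; it is the shift's spread that the margin measures: how near either level comes to the true value is another matter. Applied to this step, the rule turns 15.8 kcal/mol into 21.4 kcal/mol (plus 5.6 kcal/mol); at ωB97M-V/def2-TZVP the calculation gives 21.3 kcal/mol; the difference, 0.1 kcal/mol, is inside the margin.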